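`C=C/[CH:5]=[N+:1](/C)[O-:2].C[C:9]#[C:4]C=O`

Five atoms make up the ring in which the bonds change at the transition state: C5, N1, O2, C4 and C9. Take nothing on trust, and start from the drawing: `C=C/[CH:5]=[N+:1](/C)[O-:2].C[C:9]#[C:4]C=O>>C=C[C@@H:5]1[N:1](C)[O:2][C:4](C=O)=[C:9]1C`. As drawn, from left to right, this step is a 1,3-dipolar cycloaddition of a nitrone to an alkyne.

In the nitrone, C5 carries a hydrogen and a vinyl group and is double-bonded to N1. N1 carries a methyl group and the positive formal charge, and O2, bonded to N1, carries the negative one. In the alkyne, C9 carries a methyl group, C4 carries a formyl group, and a triple bond joins the two. On the right of the arrow these five atoms are closed into one ring, with the vinyl group on C5, the methyl group on C9 and the formyl group on C4.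

Now count what the drawing demands. Two new bonds form: C5-C9 and O2-C4. C5-N1 drops to a single bond. C9-C4 is a triple bond on the left and a double bond on the right. N1-O2 is drawn single on both sides of the arrow. Neither formal charge remains in the ring as drawn.

A drawing is silent on distances and energies. The terms come next: here the level is B3LYP-D3(BJ)/def2-SVP in the gas phase, energies are told in electronic energy and a barrier is measured from the complex of the two partners, save where something else is named. As for the bonds, the bond orders are of Wiberg's kind, in the IAO basis and the charges are IAO charges.

Look at the pairs C5 and C9, O2 and C4. How wide are the two gaps at the opening of the stretch? The point at 1% of the stretch of the path in which the bonds change has an electronic energy at B3LYP-D3(BJ)/def2-SVP in the gas phase of 8.5 kcal/mol above the complex of the two partners, with 2.65 Å for C5-C9 (bond order 0.06), 2.48 Å for O2-C4 (0.06).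

How high is the climb over these atoms? The calculation gives a 19.8 kcal/mol barrier at B3LYP-D3(BJ)/def2-SVP in the gas phase, in electronic energy, above the complex of the two partners. Beside it stands a 20.8 kcal/mol barrier at ωB97M-V/def2-TZVP//B3LYP-D3(BJ)/def2-SVP in the gas phase, in electronic energy, above the complex of the two partners.

Where does the transition state lie on the stretch? 42% of the stretch of the path in which the bonds change lies before the transition state. Is that position early or late by the bond orders? The two forming bonds have made 36% of their change in bond order at the transition state, on average: by that measure (under 40% early, over 60% late) it is early; where it lies on the way, in per cent of the stretch, is another measure. What are C5-C9 and O2-C4 at that point? The point at 42% of the stretch of the path in which the bonds change has an electronic energy at B3LYP-D3(BJ)/def2-SVP in the gas phase of 19.8 kcal/mol above the complex of the two partners, with 2.06 Å for C5-C9 (bond order 0.41), 2.13 Å for O2-C4 (0.31). The path runs in one stage.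

Stay with C5-C9 and O2-C4. What do these two bonds look like on the far side of the transition state? The point at 77% of the stretch of the path in which the bonds change has an electronic energy at B3LYP-D3(BJ)/def2-SVP in the gas phase of 2.3 kcal/mol above the complex of the two partners, with 1.62 Å for C5-C9 (bond order 0.86), 1.76 Å for O2-C4 (0.71). At 77% of that stretch the path is not yet at its end: the energy there lies 34.9 kcal/mol above the minimum at the product end of the path. The calculation finds a reaction energy of -32.6 kcal/mol at B3LYP-D3(BJ)/def2-SVP in the gas phase, in electronic energy, between the minima at the two ends of the path.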